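The forecaster could see the two drawn structures, the list of bonds that change, the method and the medium. It could see no energy, no distance and no bond order from the calculation.

What do the structures say? The open chain is `C=[C:9]=[N:6]/[CH:5]=[CH:4]/C` and the ring is `C=[C:9]1[N:6]=[CH:5][CH:4]1C`. C9 is the middle carbon of a cumulated unit, with a terminal methylene group on one side and N6 on the other. N6 is joined to C5, C5 is doubly bonded to C4, and C4 carries a methyl group. In the step C4-C9 forms, and a ring of four atoms closes through C4, C5, N6 and C9. C5-C4 drops to a single bond, C5-N6 rises to a double bond, and N6-C9 drops to a single bond. The methylene group stays outside the ring on C9.

How high would the barrier be? The forecaster reasoned that the end carbons would have to twist out of conjugation as the ring closes. It thought that much of the delocalization of the open chain would be given up at the transition state. The forecaster judged that the small ring with its two double bonds would be costly to make. It expected some help from the cumulated carbon C9 and from the methyl group on C4, but it thought that neither would offset these costs. A high barrier was therefore expected.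

Where on the path would the transition state lie? The forecaster assumed that the closure would run against the energy. It concluded that the transition state should therefore look like the ring, which would make it late. The forming bond was expected to be somewhat longer than a full single bond.

What does the calculation find for the geometry? The path runs in one stage, and the saddle point has a single imaginary frequency of 648i cm-1. The calculation gives C4-C9 measuring 2.07 Å at the transition state, against C4-C9 measuring 1.54 Å at the product end of the path.

How far have the bonds changed there? A word on definitions: the charges are IAO charges and the bond orders are of Wiberg's kind, in the IAO basis, at B3LYP-D3(BJ)/def2-SVP. The calculation gives C4-C9 with a bond order of 0.50 at the transition state, and C4-C9 has made 48% of its change in bond order. The other three ring bonds are C5-C4 with a bond order of 1.37, C5-N6 with a bond order of 1.43 and N6-C9 with a bond order of 1.47.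

What happens to the charges on the two carbons that join? The calculation gives C4 with a charge of -0.14 e at the reactant end of the path and C9 with a charge of 0.21 e. At the saddle point it gives C4 with a charge of -0.17 e at the transition state and C9 with a charge of 0.17 e.

What are the energies? The convention is this: unless something else is named, an energy here is an electronic energy at ωB97M-V/def2-TZVP on geometries from B3LYP-D3(BJ)/def2-SVP in the gas phase, and a barrier is counted from the minimum at the reactant end of the path. The calculation gives a 36.6 kcal/mol barrier in electronic energy above the minimum at the reactant end of the path at ωB97M-V/def2-TZVP//B3LYP-D3(BJ)/def2-SVP in the gas phase. Between chain and ring it gives a reaction energy of -0.5 kcal/mol in electronic energy between the minima at the two ends of the path at ωB97M-V/def2-TZVP//B3LYP-D3(BJ)/def2-SVP in the gas phase.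

Now the verdicts, item by item. On the climb: the blind forecast of 38.0 kcal/mol for the barrier in electronic energy above the minimum at the reactant end of the path at ωB97M-V/def2-TZVP//B3LYP-D3(BJ)/def2-SVP in the gas phase came out 1.4 kcal/mol too high, which counts as a hit. On the new bond: the blind forecast of 2.05 Å for C4-C9 at the transition state came out 0.02 Å too short, which counts as a hit. On the place of the saddle point along the path: the blind forecast that the transition state would be late does not hold: the saddle point is central.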